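As drawn, `[CH:4]#[N+:8][NH-:3]` is a chain of three heavy atoms: C4 carries one hydrogen, N8 bears the formal positive charge, and N3 carries one hydrogen and the formal negative charge. Its partner `CC(=O)O[CH:6]=[CH2:1]` has an acetoxy group on C6, joined through oxygen, while C1 is a bare methylene end. In the product `CC(=O)O[C@@H:6]1[NH:3][N:8]=[CH:4][CH2:1]1` the C4-C1 bond forms and the N3-C6 bond forms, so a five-membered ring closes, with the acetoxy-bearing carbon next to the ring nitrogen that keeps its hydrogen. The triple bond C4-N8 drops to a double bond, and C1-C6 drops to a single bond.

The forecaster reasoned that an unsubstituted dipole of this kind should be reactive and cheap to distort. It thought that the enol ester would be an indifferent partner, and it therefore expected a barrier of middling height. The forecaster argued that two new sigma bonds would replace two pi bonds, that the charge separation would vanish, and that the reaction should release much energy.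

A convention is needed at this point: barriers are counted from the separated molecules; unless something else is named they are given in electronic energy, in the gas phase, at ωB97M-V/def2-TZVP//B3LYP-D3(BJ)/def2-SVP. For the saddle point, whose reacting atoms form a ring of five, the calculation finds a barrier of 7.8 kcal/mol in electronic energy above the separated molecules at ωB97M-V/def2-TZVP//B3LYP-D3(BJ)/def2-SVP in the gas phase. On this height, the blind forecast of 14.0 kcal/mol for the barrier in electronic energy above the separated molecules at ωB97M-V/def2-TZVP//B3LYP-D3(BJ)/def2-SVP in the gas phase came out 6.2 kcal/mol too high. The blind forecast of -50.0 kcal/mol for the reaction energy in electronic energy between the separate, relaxed molecules of the two sides at ωB97M-V/def2-TZVP//B3LYP-D3(BJ)/def2-SVP in the gas phase came out 24.0 kcal/mol too high.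

The same saddle point carries other values once the kind of energy is changed. With the vibrational ground level included, going from electronic energy to electronic energy with zero-point energy at B3LYP-D3(BJ)/def2-SVP in the gas phase raises the barrier, counted from the separated molecules, by 1.3 kcal/mol. The enthalpy of activation is the difference in enthalpy between the transition state and the reactants, that is, the electronic energy difference with the zero-point and thermal terms added. For this step, going from electronic energy to enthalpy at B3LYP-D3(BJ)/def2-SVP in the gas phase moves the barrier, counted from the separated molecules, by 0.6 kcal/mol, which counts as about the same. The next kind is the free energy, where going from electronic energy to free energy (harmonic, 1 atm) at B3LYP-D3(BJ)/def2-SVP in the gas phase raises the barrier, counted from the separated molecules, by 12.5 kcal/mol. Treating the low modes after Grimme yields a barrier of 20.9 kcal/mol in free energy (low modes after Grimme, 1 atm) above the separated molecules at ωB97M-V/def2-TZVP//B3LYP-D3(BJ)/def2-SVP in the gas phase. With the harmonic treatment and the other standard state, the result is a barrier of 18.4 kcal/mol in free energy (harmonic, 1 M) above the separated molecules at ωB97M-V/def2-TZVP//B3LYP-D3(BJ)/def2-SVP in the gas phase.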